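First look at the drawing: `C/[C:7]([CH3:4])=[CH:1]/[CH:3]=[CH:2]\C=C\F>>C[C:7](=[CH2:4])/[CH:1]=[CH:3]\[CH2:2]/C=C/F`. The forecaster pictured H4 crossing from C4 to C2 in a cyclic transition state. The step drawn here, read from left to right, is a [1,5]-sigmatropic hydrogen shift. In the drawn structures, H4-C4 breaks and H4-C2 forms. C4-C7 rises to a double bond and C1-C3 rises to a double bond, while C7-C1 drops to a single bond and C3-C2 drops to a single bond. C7 carries a second methyl group, and C2 carries a fluorinated vinyl group.

The forecaster reasoned that the price of the step would lie in stretching H4 out of its bond. It argued that the vinyl group on C2 should spread the electrons of the transition state and trim the barrier slightly. The forecaster reasoned that the step should be endothermic because C2 would turn tetrahedral and end the conjugation of the reactant. It argued that a trisubstituted alkene would be traded for a terminal methylene. Both changes should push the transition state slightly toward the product. The forecaster expected H4 roughly midway between C4 and C2. H4-C2 should be slightly shorter than H4-C4, and that difference should stay small. The forecaster concluded that the transition state would be central.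

Start with the bond that breaks. In the calculation it begins with an H4-C4 distance of 1.10 Å at the reactant end of the path. The optimised structure then has an H4-C4 distance of 1.44 Å at the transition state. The forecast of 1.46 Å for H4-C4 was 0.02 Å too long, which counts as a hit. The new bond ends with an H4-C2 distance of 1.10 Å at the product end of the path. For the crossing itself, the computed structure has an H4-C2 distance of 1.45 Å at the transition state. The forecast of 1.40 Å for H4-C2 was 0.05 Å too short, which counts as a hit.

Now the height of the climb. Unless something else is named, an energy here is an electronic energy at M06-2X/def2-TZVP on geometries from B3LYP-D3(BJ)/def2-SVP in the gas phase, and a barrier is counted from the reactant at its lowest located minimum. Keeping the structures of the saddle point and of the minima on both sides as B3LYP-D3(BJ)/def2-SVP gave them, the barrier in electronic energy above the reactant at its lowest located minimum in the gas phase is 43.4 kcal/mol at B3LYP-D3(BJ)/def2-SVP, 44.7 kcal/mol at B3LYP-D3(BJ)/def2-TZVP, 42.4 kcal/mol at PBE0-D3(BJ)/def2-TZVP, 44.4 kcal/mol at ωB97X-D/6-311+G(d,p) and 45.6 kcal/mol at M06-2X/def2-TZVP. The blind forecast of 34.0 kcal/mol for the barrier in electronic energy above the reactant at its lowest located minimum at M06-2X/def2-TZVP//B3LYP-D3(BJ)/def2-SVP in the gas phase was 11.6 kcal/mol too low. The step as a whole comes with a reaction energy in electronic energy between the separate, relaxed molecules of the two sides at M06-2X/def2-TZVP//B3LYP-D3(BJ)/def2-SVP in the gas phase that comes to 8.9 kcal/mol. Two media come next. Going from the gas phase to the SMD (solvation model based on density) continuum model of acetonitrile at B3LYP-D3(BJ)/def2-SVP, in electronic energy, raises the barrier, counted from the reactant at its lowest located minimum, by 1.3 kcal/mol. Going from the gas phase to the SMD (solvation model based on density) continuum model of toluene at B3LYP-D3(BJ)/def2-SVP, in electronic energy, moves the barrier, counted from the reactant at its lowest located minimum, by 0.6 kcal/mol, which counts as about the same.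

Back to the bonds. The bond orders are of Wiberg's kind, in the IAO basis and the charges are IAO charges, at B3LYP-D3(BJ)/def2-SVP. The transition state shows an H4-C2 bond order of 0.44 at the transition state and an H4-C4 bond order of 0.46. The chain bonds bound for double character come in with a C4-C7 bond order of 1.40 and a C1-C3 bond order of 1.54. Those bound for single character have a C7-C1 bond order of 1.36 and a C3-C2 bond order of 1.29. At the carbon that gives up the hydrogen, the calculation has C4 with a charge of -0.39 e at the reactant end of the path beside C4 with a charge of -0.35 e at the transition state. At the carbon that receives it, the values are C2 with a charge of -0.15 e at the reactant end of the path and C2 with a charge of -0.21 e at the transition state. The hydrogen itself has H4 with a charge of 0.14 e at the reactant end of the path and H4 with a charge of 0.14 e at the transition state. The path runs in one stage, and along the path H4-C4 and H4-C2 change together. How far have the two bonds come? H4-C2 has covered 48% of the way to its product bond order at the transition state, and H4-C4 has covered 52% of the way to its product bond order. On average the two forming and breaking bonds stand at 50% of their change in bond order. The blind forecast that the transition state would be central holds: this is a central transition state.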